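Start with what hangs on the reacting carbons. In the ketene `O=[C:3]=[C:1](Cl)Cl`, C1 carries two chlorine atoms, C3 carries the oxygen, and a double bond joins these two carbons. The alkyne `CC(C)(c1ccoc1)[C:4]#[CH:9]` has a free end: C9 carries one hydrogen. Its other alkyne carbon, C4, is bound to a carbon that holds two methyl groups and a furan ring, and that ring is attached through a carbon that does not touch the ring oxygen. The product drawn from these two molecules is `CC(C)(c1ccoc1)[C:4]1=[CH:9][C:3](=O)[C:1]1(Cl)Cl`.

The step drawn here, read from left to right, is a [2+2] cycloaddition of a ketene with an alkyne to a cyclobutenone.

Two bonds are new on the product side. C1-C4 forms, linking the chlorine-bearing carbon of the ketene to the substituted alkyne carbon. C3-C9 forms, linking the carbonyl carbon to the alkyne carbon that bears the hydrogen. C1-C3 drops to a single bond. C9-C4 is drawn as a triple bond in the alkyne and as a double bond in the product. These four carbons make up a four-membered ring. In that ring, the carbon with the two chlorines lies between the carbonyl carbon and C4. C4 is now an alkene carbon, and the carbon with the two methyl groups and the furan ring stands directly on it. C9 is the alkene carbon between C4 and the carbonyl carbon.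

Both levels are run on one set of geometries, from B3LYP-D3(BJ)/def2-SVP; electronic energies in the gas phase are used throughout; a reaction energy is the difference between the separate, relaxed molecules of the two sides. This step's reaction energy reads -61.5 kcal/mol at B3LYP-D3(BJ)/def2-SVP and -52.9 kcal/mol at B3LYP-D3(BJ)/def2-TZVP; that is a shift of +8.6 kcal/mol. In this class, with 108 steps counted, shifts run from +6.0 kcal/mol to +9.0 kcal/mol in eight cases of ten, with a median of +7.3 kcal/mol; this step, one of those counted, lies inside that span. On a further step of the class, the reaction energy at B3LYP-D3(BJ)/def2-TZVP is estimated as the one at B3LYP-D3(BJ)/def2-SVP plus 7.3 kcal/mol, usually to within 1.7 kcal/mol, that span's farthest reach from its median; that margin is on the change of level alone. Applied to this step, the rule turns -61.5 kcal/mol into -54.2 kcal/mol (plus 7.3 kcal/mol); the value computed at B3LYP-D3(BJ)/def2-TZVP is -52.9 kcal/mol; the two values lie 1.3 kcal/mol apart, inside the margin; without the median shift the two values lie 8.6 kcal/mol apart.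

How often such an estimate holds was counted on some computed cases of the class; for further cases it may hold less often.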